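At the reactant end of the path, the two partners still carry the bonds drawn on the left of the scheme: `N#CC[C:1]#[N+:6][S-:9].O=C/[CH:7]=[CH:2]/c1ccco1>>N#CC[C:1]1=[N:6][S:9][C@@H:7](C=O)[C@@H:2]1c1ccco1`. The step drawn here, read from left to right, is a 1,3-dipolar cycloaddition of a nitrile sulfide to an alkene.

In `N#CC[C:1]#[N+:6][S-:9]`, C1 is triple-bonded to N6, which bears the positive formal charge, and S9, bonded to N6, bears the negative one. C1 also carries a methylene group, and that group carries a cyano group. In `O=C/[CH:7]=[CH:2]/c1ccco1`, the alkene carbons are C7, which carries the formyl group, and C2, which carries the furan ring. The three atoms C1, N6 and S9 make a chain, and its two ends, C1 and S9, are the atoms that take on new partners. Those partners are the two alkene carbons: C1-C2 forms and S9-C7 forms. As drawn, C1-N6 drops to a double bond and C2-C7 drops to a single bond. The molecule on the right, `N#CC[C:1]1=[N:6][S:9][C@@H:7](C=O)[C@@H:2]1c1ccco1`, holds a five-membered ring containing nitrogen and sulfur. On that ring, the formyl group stands on C7, bonded to S9, and the furan ring stands on C2, bonded to C1. Both C2 and C7 are drawn there as stereocentres.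

What follows is electronic energy at B3LYP-D3(BJ)/def2-SVP in the gas phase wherever nothing else is named, with each barrier counted from the complex of the two partners. Likewise, the bond orders are of Wiberg's kind, in the IAO basis.

The atoms to follow are the pair C1 and C2 and the pair S9 and C7. 1% into the stretch of the path in which the bonds change, the electronic energy at B3LYP-D3(BJ)/def2-SVP in the gas phase stands at 5.7 kcal/mol above the complex of the two partners; C1-C2 is 2.64 Å long (bond order 0.05), S9-C7 is 2.99 Å long (0.05).

How high is the barrier on this path? The calculation gives a 10.7 kcal/mol barrier in electronic energy above the complex of the two partners at B3LYP-D3(BJ)/def2-SVP in the gas phase. Beside it stands an 11.5 kcal/mol barrier in electronic energy above the complex of the two partners at ωB97M-V/def2-TZVP//B3LYP-D3(BJ)/def2-SVP in the gas phase.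

Where does the transition state lie on the path? The transition state comes at 34% of the stretch of the path in which the bonds change, and judged by how far the bond changes have come, the transition state is early.

How many stages does the path have? The path has a single stage.

Where along the stretch does each new bond reach half of its change? C1-C2 reaches half of its change at 44% of the stretch of the path in which the bonds change, and S9-C7 reaches half of its change at 54% of that stretch.

The bonds to read once more are C1-C2 and S9-C7. 99% into the stretch of the path in which the bonds change, the electronic energy at B3LYP-D3(BJ)/def2-SVP in the gas phase stands at 22.4 kcal/mol below the complex of the two partners; C1-C2 is 1.55 Å long (bond order 0.94), S9-C7 is 2.06 Å long (0.84). At 99% of that stretch the path is not yet at its end: the energy there lies 6.9 kcal/mol above the minimum at the product end of the path. For the whole step, the calculation finds a -29.3 kcal/mol reaction energy in electronic energy between the minima at the two ends of the path at B3LYP-D3(BJ)/def2-SVP in the gas phase. This step's reaction energy is better taken from ωB97M-V/def2-TZVP, which on the same geometries gives -43.3 kcal/mol.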